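`CC[C@@H:9](C1CCC1)[C:5](=O)[N:8]=[N+:3]=[N-:2]`

An ethyl group, a cyclobutyl group and one hydrogen sit on C9, the stereocentre that stands next to the carbonyl carbon C5 in the reaction as drawn, `CC[C@@H:9](C1CCC1)[C:5](=O)[N:8]=[N+:3]=[N-:2]>>CC[C@@H:9](C1CCC1)[N:8]=[C:5]=O.[N:3]#[N:2]`. The step drawn here, read from left to right, is a Curtius rearrangement. The reactant `CC[C@H:9]([C:5](=O)[N:8]=[N+:3]=[N-:2])C1CCC1` is an acyl azide. Its carbon C5 bears a doubly bonded oxygen, the carbon C9 and the azide chain, which begins at N8 and runs through N3 to N2. N8 is joined to C5 by a single bond and to N3 by a double bond. N3 carries a formal positive charge and N2 a formal negative charge. The cyclobutyl group is a saturated ring of four carbons, and it stays intact on both sides of the arrow, as does the ethyl group.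

Two products stand on the right: the isocyanate `CC[C@H:9]([N:8]=[C:5]=O)C1CCC1` and dinitrogen `[N:3]#[N:2]`. Reading across the arrow, one bond forms and two break. C9-N8 forms, between the stereocentre and the nitrogen that is bonded to C5 in the reactant. C9-C5 breaks, which parts the carbonyl carbon from the stereocentre. N8-N3 breaks, which cuts the azide chain in two and leaves N3 and N2 as a separate molecule. Two further bonds change their order in the same step. C5-N8 rises to a double bond, and N3-N2 rises to a triple bond.

In the isocyanate, N8 has C9 on one side and C5 on the other, and C5 stands between N8 and the oxygen, with a double bond to each. C9 keeps its hydrogen, its ethyl group and its cyclobutyl group, and its fourth neighbour changes from C5 to N8. The labelled structures write C9 with the same stereo mark on both sides, with N8 in the position that C5 takes in the reactant string. The five labelled atoms are C9, C5, N8, N3 and N2, and every bond in this account runs between two of them.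

How far a bond has come means the share that it has made of its change in Wiberg bond order between the path's two ends; energies are electronic, at B3LYP-D3(BJ)/def2-SVP, in the gas phase, counted from the minimum at the reactant end of the path. The barrier comes to 33.5 kcal/mol, the reaction energy to -47.5 kcal/mol. The saddle point has C9-N8 at 2.21 Å (bond order 0.15), C9-C5 at 1.60 Å (bond order 0.76) and N8-N3 at 1.78 Å (bond order 0.49). There the three forming and breaking bonds have come 34% of their way on the mean; in its class, 165 steps computed alike, the median is 35% and eight of ten lie between 33% and 36%: this step lies at the lower edge of that span, within a point of its end. Up to a reaction energy of -47.7 kcal/mol, their median, these steps make up the more downhill half, with saddle points at a median of 35%; the other half at 35%: within a point of each other: in this class the two halves do not part; this step is of the less downhill half. From class to class: of the 87 classes computed alike, the third whose median reaction energies are the most downhill (-107.9 kcal/mol to -31.5 kcal/mol) has its classes' saddle points at a median of 27%, the middle third 39%, the third at the uphill end (-9.5 kcal/mol to +39.7 kcal/mol) 51%; this step's class, at -47.7 kcal/mol, is of the first third; for related steps textbooks know this direction, the more downhill the earlier the saddle point, as the Hammond postulate. On a next step of this step's class allow for 2 points to either side of the class's median: eight of ten or more of its steps lie within that. With the geometries unchanged, a better level, ωB97M-V/def2-TZVP, gives this step a barrier of 25.8 kcal/mol and a reaction energy of -55.4 kcal/mol. At ωB97M-V/def2-TZVP the median reaction energy for this step's class would be about -56 kcal/mol in place of -47.7 kcal/mol.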